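The 3-pyridyl member: `CC[C:3]#[N+:6][CH2-:2].c1cncc([C:1]#[CH:5])c1>>CC[C:3]1=[N:6][CH2:2][CH:5]=[C:1]1c1cccnc1`. The isopropyl member: `CC[C:3]#[N+:6][CH2-:2].CC(C)[C:1]#[CH:5]>>CC[C:3]1=[N:6][CH2:2][CH:5]=[C:1]1C(C)C`. Read from left to right, both reactions drawn here are of one class: each is a 1,3-dipolar cycloaddition of a nitrile ylide to an alkyne.

The two structures differ in the group on C1 of the alkyne. In the 3-pyridyl member that group is a pyridine ring, attached by a ring carbon that is not adjacent to the ring nitrogen; in the isopropyl member it is a central carbon carrying two methyl groups. The group sits directly on a reacting atom. The ylide is the same molecule in both reactions: C3 carries an ethyl group and is drawn with a triple bond to N6, which holds the formal positive charge, and N6 is bonded to the methylene carbon C2, which holds the formal negative charge. The alkyne is terminal, with a triple bond between C1 and C5 and one hydrogen on C5. In both members C3-C1 forms and C2-C5 forms, and no bond breaks outright, while C1-C5 is drawn as a double bond in the product. Each product is a neutral five-membered ring containing one nitrogen atom. In it, C3 keeps the ethyl group and has a double bond to N6, C2 is a methylene carbon, and C1 keeps the group that distinguishes the members.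

Every barrier below is an electronic energy in the gas phase; which barrier is the lower is said only for gaps over 1.0 kcal/mol; the geometries come from B3LYP-D3(BJ)/def2-SVP for both levels; either member's barrier starts from the separated molecules. At B3LYP-D3(BJ)/def2-SVP one finds a barrier of 3.2 kcal/mol for the 3-pyridyl member and of 5.8 kcal/mol for the isopropyl member; the gap is 2.6 kcal/mol, and the lower barrier is the 3-pyridyl member's. The barriers at ωB97M-V/def2-TZVP are 6.3 kcal/mol for the 3-pyridyl member and 8.2 kcal/mol for the isopropyl member: the 3-pyridyl member has the lower barrier, by 1.9 kcal/mol. The barriers move by +3.1 kcal/mol for the 3-pyridyl member and by +2.4 kcal/mol for the isopropyl member between B3LYP-D3(BJ)/def2-SVP and ωB97M-V/def2-TZVP; taken as the isopropyl member's barrier less the 3-pyridyl member's, the gap is +2.6 kcal/mol at B3LYP-D3(BJ)/def2-SVP and +1.9 kcal/mol at ωB97M-V/def2-TZVP, a move of 0.7 kcal/mol. Across 164 counted pairs of 191 reactions in this class, by size, the median move is 2.8 kcal/mol for a barrier and 0.4 kcal/mol for a gap, and eight gaps of ten move by 0.7 kcal/mol or less; where the gap is called at B3LYP-D3(BJ)/def2-SVP, in 113 pairs, the order holds at ωB97M-V/def2-TZVP in 85, turns in none and is too close to call in 28; the count takes in this pair too. As for a further pair of this class, the estimate of the gap at ωB97M-V/def2-TZVP is the gap at B3LYP-D3(BJ)/def2-SVP, to within 0.7 kcal/mol in eight cases of ten; the barriers themselves move at least twice as far: 2.8 kcal/mol in the median against 0.4 kcal/mol; how true either level is lies outside these numbers. This pair's gap moves by 0.7 kcal/mol, within the allowance of 0.7 kcal/mol; the 3-pyridyl member has the lower barrier at B3LYP-D3(BJ)/def2-SVP and at ωB97M-V/def2-TZVP alike: the order holds.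

How often such an estimate holds was counted on some computed cases of the class; for further cases it may hold less often.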